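In `[H]/N=[CH:8]/[CH2:9][NH2:3].[H]/[N:5]=[CH:7]/NC>>[NH:3]=[CH2:9].[H]/N=[CH:8]/[CH:7](NC)[NH2:5]`, which bonds change, and between which atoms? The ring of the reacting atoms at the saddle point has six members: C7, C8, C9, N3, H3 and N5, in that order around it. What changes in this step is this: a carbon-carbon bond forms, a hydrogen-nitrogen bond forms, a carbon-carbon bond breaks, a hydrogen-nitrogen bond breaks, a carbon-nitrogen single bond becomes a double bond and a carbon-nitrogen double bond becomes a single bond; the class of this step holds steps that start from two molecules, taken from a public data set and computed anew, that share one pattern of such changes with it. The class takes in which changing bonds share an atom and leaves out all else in a structure; in size the members go up to 10 non-hydrogen atoms.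

One molecule is an imine on a two-carbon chain. Its C8 bears one hydrogen and a double bond to a nitrogen that carries a hydrogen of its own, and C8 is joined to the methylene carbon C9. C9 bears the amino nitrogen N3, and N3 carries two hydrogens, one of them H3. The other molecule is a formamidine: C7 bears one hydrogen and a methylamino group, and is double-bonded to N5, which carries one hydrogen. C7-C8 forms, joining the imine carbon to the formamidine carbon. C9-C8 breaks, and C9-N3 rises to a double bond. N3-H3 breaks and N5-H3 forms, and C7-N5 drops to a single bond. Two molecules come out. One is methanimine, with the new double bond C9-N3: C9 bears two hydrogens and N3 one. The other has the new bond C7-C8, and C7 now bears a hydrogen, the methylamino group and the amino group of N5, which now carries two hydrogens.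

In this class two molecules meet at the saddle point; its barriers here are measured from the separated molecules, at B3LYP-D3(BJ)/def2-SVP, gas phase, on that level's own geometries and harmonic frequencies. Vibrations keep half a quantum each even at absolute zero: the zero-point energy; its change on the way to the saddle point goes into the barrier. This step has an electronic barrier of 57.2 kcal/mol; with zero-point energy it stands at 56.2 kcal/mol: a correction of -1.0 kcal/mol. Counted over 91 of the class's steps, the correction has a median of -1.6 kcal/mol; the middle four fifths reach from -3.0 kcal/mol to -0.1 kcal/mol; the step told here lies inside that range. To estimate a further step of this class, take 1.6 kcal/mol off its electronic barrier and expect to be within 1.5 kcal/mol, as for at least four in five counted steps. Checked on this step itself: 55.6 kcal/mol from the rule, 56.2 kcal/mol from the calculation, a distance of 0.6 kcal/mol, inside the margin. With the geometries unchanged, a better level, ωB97M-V/def2-TZVP, gives this step an electronic barrier of 67.7 kcal/mol.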